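`c1n[c:1](C2CCC2)[n:3][n:2][cH:6]1.CCO[C:7]#[CH:4]`

C1 carries a cyclobutyl group and C7 an ethoxy group in `c1n[c:1](C2CCC2)[n:3][n:2][cH:6]1.CCO[C:7]#[CH:4]>>CCO[c:7]1[cH:6]cn[c:1](C2CCC2)[cH:4]1.[N:3]#[N:2]`. The step drawn here, read from left to right, is a Diels-Alder reaction of a triazine or pyridazine with an alkyne in which dinitrogen leaves in the same kinetic step. From the saddle point the path followed at this level leads down to the aromatic ring and dinitrogen and passes the bicyclic adduct's geometry without stopping at a minimum.

What are the two molecules? `c1cnc(C2CCC2)nn1` is a triazine: a six-membered ring of three carbons and three nitrogens, with the cyclobutyl group as its one substituent. `[CH:4]#[C:7]OCC` is an alkyne with two different ends: C7 is bonded to the oxygen of the ethoxy group, and C4 bears a hydrogen.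

Where do the reacting atoms stand in the ring? C1 and C6 lie opposite each other. C1 is bonded to N3 and to the third ring nitrogen. C6 bears a hydrogen and is bonded to N2 and to a ring carbon that also bears a hydrogen. N2 and N3 are neighbours, and they join C1 to C6 along one side of the ring.

Which bonds change? C6-C7 forms and C1-C4 forms, which ties the two alkyne carbons to the two opposite ring carbons. C6-N2 breaks and N3-C1 breaks, which frees N2 and N3 from the ring as `N#N`.

What is new in `CCO[c:7]1[cH:6]cn[c:1](C2CCC2)[cH:4]1`? It has a six-membered ring of five carbons and one nitrogen, in which C4 and C7 now link C1 to C6. C7 bears the ethoxy group, C4 and C6 each bear a hydrogen, and C1 bears the cyclobutyl group.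

The geometries come from B3LYP-D3(BJ)/def2-SVP; the barriers, electronic energies in the gas phase, count from the separated molecules. This step's barrier is 27.5 kcal/mol at B3LYP/def2-SVP and 18.7 kcal/mol at B3LYP-D3(BJ)/def2-SVP: it moves by -8.8 kcal/mol. For that change the class's median is -10.0 kcal/mol over 296 steps computed alike; eight of ten lie between -11.9 kcal/mol and -8.5 kcal/mol; this step lies inside that span. The B3LYP-D3(BJ)/def2-SVP barrier of a next step computed alike is estimated from its B3LYP/def2-SVP barrier by adding the class's median, and 1.9 kcal/mol is the allowance: the sum lay that near in eight of ten or more of the steps counted. The bare distance between this step's two barriers is 8.8 kcal/mol; counting the median in, the sum is 17.5 kcal/mol, the distance 1.2 kcal/mol: within the allowance. This step is itself among the 296 steps counted.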